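Start with the drawing. In `CS[CH:5]=[C:9]=O` the end carbon C5 carries a methylthio group and one hydrogen, and it is double-bonded to C9, the carbon that also holds the carbonyl oxygen. The partner, `C1=COCCC1`, is a six-membered ring with one oxygen and one carbon-carbon double bond. Labelled, it reads `C1CO[CH:1]=[CH:3]C1`. C1 sits directly on the ring oxygen, and C3, at the other end of the double bond, sits on a ring methylene group. Each of the two alkene carbons carries one hydrogen.

Two carbons on each side means two ways of pairing them. Path 2 is `CS[CH:5]=[C:9]=O.C1CO[CH:1]=[CH:3]C1>>CS[C@@H:5]1[C:9](=O)[C@H:1]2OCCC[C@@H:3]12`: C5-C3 forms and C9-C1 forms. Path 1 is `CS[CH:5]=[C:9]=O.C1CO[CH:1]=[CH:3]C1>>CS[C@@H:5]1[C:9](=O)[C@H:3]2CCCO[C@@H:1]12`: C5-C1 forms and C9-C3 forms. On both paths C5-C9 drops to a single bond and C1-C3 drops to a single bond. Either way the product has a four-membered ring fused to the six-membered one. The difference lies in the connections. In `CS[C@@H:5]1[C:9](=O)[C@H:1]2OCCC[C@H:3]21` C1 is joined to the carbonyl carbon C9, and in `CS[C@@H:5]1[C:9](=O)[C@H:3]2CCCO[C@H:1]21` C1 is joined to C5, the carbon with the methylthio group.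

Before any number, here is the reasoning of a forecaster working from the structures. The forecaster reasoned that the ring oxygen would donate into the double bond. It reasoned that C3 would be the electron-rich end and that C1 could carry positive charge once bonding began. C9 should be the electrophile, and the forecaster expected it to reach toward C3 in the strongest contact. The second bond would then close between C1 and C5. The forecaster thought that the methylthio group would help hold the negative charge building on the C5 side. Path 2 would reverse these roles. C9 would have to bond to the less nucleophilic end, and the positive charge would have to sit on C3 with no heteroatom beside it. The forecaster judged that the ring would add no special difference between the two orientations. It concluded that the decision would rest almost entirely on this electronic matching. The forecaster expected that path 1 would have the lower barrier, and that the gap would be a clear one.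

Energies are given in electronic energy at ωB97M-V/def2-TZVP//B3LYP-D3(BJ)/def2-SVP in the gas phase, unless something else is named, and a barrier is counted from the separated molecules. On the barriers themselves: the blind forecast that path 1 would have the lower barrier holds: the barrier in electronic energy above the separated molecules at ωB97M-V/def2-TZVP//B3LYP-D3(BJ)/def2-SVP in the gas phase on path 1, 18.2 kcal/mol, is lower than that on path 2, 27.4 kcal/mol. The blind forecast of 7.0 kcal/mol for the gap by which path 1 would lie below the other, both barriers taken in electronic energy above the separated molecules at ωB97M-V/def2-TZVP//B3LYP-D3(BJ)/def2-SVP in the gas phase, came out 2.2 kcal/mol too small.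

Now the geometries, with a note for later: bond orders are Wiberg bond orders in the IAO basis, at B3LYP-D3(BJ)/def2-SVP. Take path 2. Its optimised structure has 2.72 Å for C5-C3 and 1.76 Å for C9-C1 at the transition state of path 2. At the transition state of path 2, C9-C1 is further along than C5-C3.

Then path 1, same two questions. Its optimised structure has 2.87 Å for C5-C1 and 1.82 Å for C9-C3 at the transition state of path 1. At the transition state of path 1, C5-C1 is less advanced than C9-C3.

What about the two products? The reaction energy in electronic energy between the separate, relaxed molecules of the two sides at ωB97M-V/def2-TZVP//B3LYP-D3(BJ)/def2-SVP in the gas phase on path 1, -24.5 kcal/mol, is lower than that on path 2, -20.3 kcal/mol.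

For the verdict on the pair, path 1 is favoured over path 2, of the paths computed. The barrier in electronic energy above the separated molecules at ωB97M-V/def2-TZVP//B3LYP-D3(BJ)/def2-SVP in the gas phase of path 2 lies 9.2 kcal/mol above that of path 1.

What separates the two saddle points? One question at a time. Where along its path does each one lie? The transition state of path 1 is early, and the transition state of path 2 is central. How far have the forming bonds come? The mean share of their change in bond order that the two forming bonds have made at the transition state of path 2, 41%, is larger than that at the transition state of path 1, 35%. How evenly do the two forming bonds share that change? The synchronicity at the transition state of path 1, 0.32, is smaller than that at the transition state of path 2, 0.46.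

One more pair of barriers to keep beside the first, from the functional used for the geometries: the barrier in electronic energy above the separated molecules at B3LYP-D3(BJ)/def2-SVP in the gas phase on path 1, 11.6 kcal/mol, is lower than that on path 2, 19.7 kcal/mol.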